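In `CO[B:7](OC)[CH2:8]/[CH:3]=[CH:4]\C` boron B7 bears two methoxy groups and the methylene carbon C8; C8 is bonded to C3, C3 is double-bonded to C4, and C4 bears a methyl group and a hydrogen. As drawn, C8 and that methyl group stand on the same side of the double bond. In `FC[CH:2]=[O:1]` the carbonyl carbon C2 is double-bonded to O1 and bears a hydrogen and a fluoromethyl group, with the fluorine on the carbon next to C2. The whole step as drawn is `CO[B:7](OC)[CH2:8]/[CH:3]=[CH:4]\C.FC[CH:2]=[O:1]>>CO[B:7](OC)[O:1][C@@H:2](CF)[C@H:4](C)[CH:3]=[CH2:8]`. As drawn, from left to right, this step is an allylboration of an aldehyde. Both reactants are open-chain. Two bonds form: C4-C2 joins the alkene carbon that bears the methyl group to the carbonyl carbon, and B7-O1 joins boron to the carbonyl oxygen. One bond breaks: C8-B7, so boron parts from the carbon that bore it. Three further bonds change order: C3-C8 rises to a double bond, C4-C3 drops to a single bond, and O1-C2 drops to a single bond. At the saddle point the reacting atoms B7, O1, C2, C4, C3 and C8 form a ring of six atoms, with the shape of a boat. In the product `CO[B:7](OC)[O:1][C@@H:2](CF)[C@H:4](C)[CH:3]=[CH2:8]` the new carbon-carbon bond links two stereocentres: C2 now bears O1, a hydrogen, the fluoromethyl group and C4, while C4 bears C2, C3, the methyl group and a hydrogen. Boron now bears three oxygen atoms, and C3 and C8 make up a terminal vinyl group. Gas phase, electronic energies, barriers from the separated molecules; the geometries come from B3LYP-D3(BJ)/def2-SVP. This step's barrier is 2.3 kcal/mol at B3LYP-D3(BJ)/def2-SVP and 9.4 kcal/mol at B3LYP-D3(BJ)/def2-TZVP: it moves by +7.1 kcal/mol. Of its class 70 steps are computed alike: for them that move has a median of +6.8 kcal/mol, and eight of ten lie between +5.6 kcal/mol and +8.1 kcal/mol: this step lies inside that span. In eight of ten or more of these steps the class's median, added to the barrier at B3LYP-D3(BJ)/def2-SVP, gave the barrier at B3LYP-D3(BJ)/def2-TZVP to within 1.3 kcal/mol: on a next step of the class computed alike allow for that much. This step's own sum, 9.1 kcal/mol, misses its barrier at B3LYP-D3(BJ)/def2-TZVP by 0.3 kcal/mol: within the allowance; without the median added the miss is 7.1 kcal/mol; this step is itself among the 70 steps counted.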